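What could the forecaster see? It saw the two structures, the bonds that change, and the level and medium of the calculation. It saw no number from that calculation.

The step is drawn as `Fc1c(F)c(F)c(S[C:9]([O:3][CH2:1][CH:6]=[CH2:7])=[S:4])c(F)c1F>>Fc1c(F)c(F)c(S[C:9](=[O:3])[S:4][CH2:7][CH:6]=[CH2:1])c(F)c1F`.

As drawn, from left to right, this step is a concerted [3,3] rearrangement of an O-allylic thiono compound to the S-allylic thiolo compound.

Which atoms are involved? In the reactant, C9 carries O3 by a single bond, S4 by a double bond, and a further sulfur atom that bears the pentafluorophenyl ring. The allyl chain runs from O3 through C1 and C6 to C7, with the double bond between C6 and C7. In the product the chain hangs on S4 through C7, and its double bond lies between C1 and C6. S4-C7 forms and O3-C1 breaks. C9-O3 rises to a double bond and S4-C9 drops to a single bond.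

What did the structures promise about the barrier? The forecaster argued that the sulfur group bearing the fluorinated ring would withdraw electron density from C9. It reasoned that this pull would stabilize negative charge on the oxygen-carbon-sulfur fragment. It expected that polarization to lower the barrier.

What should the saddle point look like? The forecaster reasoned that the carbon-oxygen double bond gained was much stronger than the carbon-sulfur double bond given up. The step should therefore run strongly downhill, and that should push the transition state toward the reactant side. The forecaster pictured O3-C1 as stretched only in part, and it pictured S4-C7 as still long. It reasoned that large, polarizable sulfur would carry real bonding even at a long contact. The forecaster guessed one figure for the barrier and one for each of the two lengths, and it guessed an early transition state.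

How high is the climb? Barriers are counted from the reactant at its lowest located minimum; unless something else is named they are given in electronic energy, in the gas phase, at ωB97M-V/def2-TZVP//B3LYP-D3(BJ)/def2-SVP. For this step the calculation arrives at a barrier in electronic energy above the reactant at its lowest located minimum at ωB97M-V/def2-TZVP//B3LYP-D3(BJ)/def2-SVP in the gas phase that comes to 28.0 kcal/mol. The blind forecast of 26.0 kcal/mol for the barrier in electronic energy above the reactant at its lowest located minimum at ωB97M-V/def2-TZVP//B3LYP-D3(BJ)/def2-SVP in the gas phase lies 2.0 kcal/mol under the calculated value and counts as a hit.

What do the two ends of the path lie apart by? The step carries a reaction energy of -14.4 kcal/mol in electronic energy between the separate, relaxed molecules of the two sides at ωB97M-V/def2-TZVP//B3LYP-D3(BJ)/def2-SVP in the gas phase.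

What does the saddle point measure? In the calculation the reacting atoms form a ring of six atoms there, in the chair shape. On the oxygen side the optimised path runs from O3-C1 at 1.45 Å at the reactant end of the path to O3-C1 at 1.92 Å at the transition state. The forecast of 2.05 Å for O3-C1 is 0.13 Å longer than the calculated value and counts as a hit.

The sulfur side comes next, with S4-C7 at 1.85 Å at the product end of the path and S4-C7 at 2.67 Å at the transition state. The forecast of 2.55 Å for S4-C7 is 0.12 Å shorter than the calculated value and counts as a hit.

What remains is the character of the bonds at that point. Bond orders are Wiberg bond orders in the IAO basis and charges are IAO charges, at B3LYP-D3(BJ)/def2-SVP. The two bonds that form and break carry an S4-C7 bond order of 0.26 at the transition state and an O3-C1 bond order of 0.41. Around C9 the structure has a C9-O3 bond order of 1.43 and an S4-C9 bond order of 1.45. Along the allyl chain it has a C1-C6 bond order of 1.35 and a C6-C7 bond order of 1.60.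

How far has the change gone? S4-C7 stands at 26% of its change in bond order, and O3-C1 stands at 55% of its change in bond order. At the transition state, S4-C7 is less advanced than O3-C1. Along the path the bonds change in one stage, with a synchronicity of 0.65 at the transition state. On average the two forming and breaking bonds stand at 40% of their change in bond order at the transition state. The blind forecast that the transition state would be early does not hold: the saddle point is central.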